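Which bonds have to be made and broken here? Read them off the drawing: `[CH:1]#[N+:3][CH2-:7].C[C:5](C)=[N:6]CC#N>>C[C:5]1(C)[CH:1]=[N:3][CH2:7][N:6]1CC#N`. As drawn, from left to right, this step is a 1,3-dipolar cycloaddition of a nitrile ylide to an imine. Two new bonds form, C1-C5 and C7-N6, and no bond breaks outright: C5-N6 drops to a single bond. What does the ylide `[CH:1]#[N+:3][CH2-:7]` bring to this? Its carbon C1 bears one hydrogen and a triple bond to N3. N3 carries the positive formal charge and a single bond to C7, and C7 is a methylene end with the negative formal charge. And the imine `C[C:5](C)=[N:6]CC#N`? Its carbon C5 bears two methyl groups and a double bond to N6, and N6 bears a methylene group that carries a cyano group. Now look at the product `C[C:5]1(C)[CH:1]=[N:3][CH2:7][N:6]1CC#N`. What is new in it? You see a five-membered ring of C1, N3, C7, N6 and C5, with both formal charges gone. C1 now has a double bond to N3, C5 is a saturated ring carbon with its two methyl groups, and N6 is a ring nitrogen with three single bonds. B3LYP-D3(BJ)/def2-SVP, gas phase, for energies, geometries and harmonic frequencies alike; in this class two molecules meet at the saddle point, and both barriers count from the separated molecules. At absolute zero the vibrations still hold energy, the zero-point energy; its change up to the saddle point corrects the electronic barrier. This step has an electronic barrier of 3.2 kcal/mol; with zero-point energy it stands at 5.2 kcal/mol: a correction of +2.0 kcal/mol. Counted over 30 of the class's steps, the correction has a median of +1.7 kcal/mol; the middle four fifths reach from +1.3 kcal/mol to +2.0 kcal/mol; the step told here lies at the upper end of that range. To estimate a further step of this class, add 1.7 kcal/mol to its electronic barrier and expect to be within 0.4 kcal/mol, as for at least four in five counted steps. This step's own sum, 4.9 kcal/mol, misses the computed 5.2 kcal/mol by 0.3 kcal/mol: inside the margin.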